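`C[C:5]#[N+:9][CH2-:8].Fc1ccc([C:4]#[CH:7])cc1>>C[C:5]1=[N:9][CH2:8][CH:7]=[C:4]1c1ccc(F)cc1`

`C[C:5]#[N+:9][CH2-:8].CC(C)(C)[C:4]#[CH:7]>>CC(C)(C)[C:4]1=[CH:7][CH2:8][N:9]=[C:5]1C`

Read from left to right, both reactions drawn here are of one class: each is a 1,3-dipolar cycloaddition of a nitrile ylide to an alkyne.

The one change between the two drawings is the group on C4: a 4-fluorophenyl ring in the 4-fluorophenyl member, a tert-butyl group in the tert-butyl member. The nitrile ylide is the same molecule in both. It has a methyl group on C5, a triple bond between C5 and N9, and a single bond from N9 to the methylene carbon C8; N9 carries the formal plus charge and C8 the formal minus charge. The other partner is a terminal alkyne: C4 and C7 are triple-bonded, C7 carries a hydrogen, and C4 carries the varied group. In both members two bonds form, C5-C4 and C8-C7, and none is drawn as breaking. The varied group stands directly on a reacting atom: C4 bonds to C5 and keeps the group. In the 4-fluorophenyl member the fluorine is further off, at the para position of the ring. Each product is a five-membered ring of C5, N9, C8, C7 and C4, with a double bond between C5 and N9, a double bond between C4 and C7, a methylene at C8, the methyl group on C5 and the varied group on C4.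

The geometries come from B3LYP-D3(BJ)/def2-SVP for both kinds of energy, the harmonic frequencies from the same level; gaps of 1.0 kcal/mol or less are left uncalled; both members' barriers are counted from the separated molecules; the level and the medium stay the same throughout: B3LYP-D3(BJ)/def2-SVP, in the gas phase; a free energy here means 298.15 K and an ideal gas at 1 atm for every molecule; at the saddle point the two molecules move as one: of two molecules' translation and rotation only one molecule's is left, and the free energy counts that loss where the electronic energy does not. The barriers in electronic energy are 4.5 kcal/mol for the 4-fluorophenyl member and 6.3 kcal/mol for the tert-butyl member; between the two lies a gap of 1.8 kcal/mol, the 4-fluorophenyl member being the lower. The 4-fluorophenyl member comes to a barrier of 15.2 kcal/mol in free energy, the tert-butyl member to one of 18.6 kcal/mol, a gap of 3.4 kcal/mol with the 4-fluorophenyl member as the lower. From electronic energy to free energy the 4-fluorophenyl member's barrier moves by +10.7 kcal/mol and the tert-butyl member's by +12.3 kcal/mol; taken as the tert-butyl member's barrier less the 4-fluorophenyl member's, the gap is +1.8 kcal/mol in electronic energy and +3.4 kcal/mol in free energy, a move of 1.6 kcal/mol. Over 164 counted pairs, made of 191 reactions of this class, 12.4 kcal/mol is the median size of a barrier's move and 0.5 kcal/mol that of a gap's; eight of ten gaps move by 1.1 kcal/mol or less; counted over the 113 pairs whose gap is called in electronic energy: the same order in free energy in 100, the other order in 1, too close to call in 12; the count takes in this pair too. Should a further pair of this class come up, the gap in free energy is estimated as the gap in electronic energy, plus or minus 1.1 kcal/mol in eight cases of ten; a single barrier is another matter: its median move, 12.4 kcal/mol, is at least twice the gap's, 0.5 kcal/mol; how true the harmonic treatment is lies outside these numbers. Worked on this pair: a move of 1.6 kcal/mol, beyond the allowance of 1.1 kcal/mol; the 4-fluorophenyl member has the lower barrier in electronic energy and in free energy alike: the order holds.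

How often such an estimate holds was counted on some computed cases of the class; for further cases it may hold less often.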